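For `C[C:2](/N=[CH:3]\[CH:7](O)[NH2:6])=[O:5]>>[H]/[N:6]=[CH:7]\O.C[C:2]1([OH:5])N=[CH:3]1`, where C2-C3 and O5-H6 have to be made and C7-C3 and N6-H6 have to be broken, what does the step do, and how much does its barrier depend on the kind of calculation?

The class of this step gathers steps that start from one molecule, drawn from a public data set and recomputed alike, in each of which, as here, a carbon-carbon bond forms, a hydrogen-oxygen bond forms, a carbon-carbon bond breaks, a hydrogen-nitrogen bond breaks, a carbon-nitrogen single bond becomes a double bond and a carbon-oxygen double bond becomes a single bond. For the class it counts which bonds change and which of them share an atom, nothing else in the molecule; no member has more than 10 non-hydrogen atoms.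

The reactant is one open chain. C2 carries a methyl group and the doubly bonded O5, and it is joined to an unlabelled nitrogen. That nitrogen is double-bonded to C3, which bears one hydrogen and is joined to C7. C7 bears a hydrogen, a hydroxyl group and the amino nitrogen N6, and H6 is one of the two hydrogens on N6. In the same step C7-N6 rises to a double bond and C2-O5 drops to a single bond. At the saddle point the reacting atoms C2, C3, C7, N6, H6 and O5 form a ring of six atoms. Two molecules come out of the step. One is `[H]/[N:6]=[CH:7]\O`, where N6 bears one hydrogen and C7 bears a hydrogen and the hydroxyl group. The other is `C[C:2]1([OH:5])[CH:3]=N1`, with a new three-membered ring of C2, C3 and the nitrogen, and C2 now bears the methyl group and a hydroxyl group made of O5 and the former H6.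

Gas phase, electronic energies, barriers from the minimum at the reactant end of the path; the geometries come from B3LYP-D3(BJ)/def2-SVP. This step's barrier reads 71.5 kcal/mol at M06-2X/def2-TZVP and 73.4 kcal/mol at ωB97M-V/def2-TZVP, a move by +1.9 kcal/mol. Its class, 60 steps computed alike, has a median of +0.2 kcal/mol for that change, with eight of ten from -0.9 kcal/mol to +2.9 kcal/mol: this step lies inside that span. The class's median move is small, +0.2 kcal/mol, so it is the allowance that counts; what carries over to a next step computed alike is the barrier at M06-2X/def2-TZVP plus the class's median, with an allowance of 2.7 kcal/mol, as an estimate of the barrier at ωB97M-V/def2-TZVP: of the steps counted, eight of ten or more bear that out. For this step the sum of 71.5 kcal/mol and the median is 71.7 kcal/mol; the barrier at ωB97M-V/def2-TZVP is 73.4 kcal/mol, 1.7 kcal/mol away, within the allowance; without the median the distance is 1.9 kcal/mol. This step is one of the 60 steps counted.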